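`[RhH:3]<-1(<-[CH2:1]=[CH:4]1[C@](/C=C/c1ccc2oc(=O)[nH]c2c1)(C)CCC=C(C)C)(<-[C-]#[O+])(<-[C-]#[O+])<-[P:2](C1CCCCC1)(C1CCCCC1)C1CCCCC1>>[Rh:3]([C@@H:4]([CH3:1])[C@](C)(CCC=C(C)C)/C=C/c1ccc2c([nH]c(=O)o2)c1)(<-[C-]#[O+])(<-[P:2](C1CCCCC1)(C1CCCCC1)C1CCCCC1)<-[C-]#[O+]`

The drawing opens at a benzene ring fused to a five-membered ring that holds an oxygen, a carbonyl carbon and a nitrogen bearing hydrogen. From the benzene ring an alkene link runs to a quaternary carbon, which also carries a methyl group and a chain ending in an alkene with a pair of methyl groups. That quaternary carbon is bonded to C4, and C4 and its terminal partner C1 form the alkene held side-on by the metal. In the starting complex Rh3 holds tricyclohexylphosphine and two carbon monoxide ligands, and H3 sits on the metal as well. At the start the alkene lies across the line from Rh3 to H3, so its turn is part of the climb. What happens here is a hydride shift from rhodium to the end carbon of a bound alkene. As drawn, C1-H3 forms, and Rh3-H3 and Rh3-C1 break. The source of both geometries and energies is OrbMol v2, a neural network potential.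

The forecaster, given the kind of step, the drawing and a short note on the start but no number, took the metal centre as five-coordinate and saturated, with H3 axial and the alkene in the equatorial plane. It reasoned that the alkene had to turn about its axis to the metal, giving up some back-donation that the carbonyls already competed for. It saw Rh3 staying on C4 beside the fully substituted carbon, with the tricyclohexylphosphine nearby, and counted real steric strain, partly offset by an alkene already crowded and weakly bound at the start. The terminal C1 looked ready to accept the hydride, and the forecaster mistakenly thought that the alkyl substituent on C4 offered some help with positive character developing there, whereas C4 becomes the carbanion-like carbon bound to rhodium. Taking hydride migrations on rhodium as easy, it added a little for sterics. It pictured an unsaturated four-coordinate alkyl as the product, roughly level or mildly uphill, and placed the saddle early to central, with Rh3-H3 only a little stretched and H3 still well away from C1.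

OrbMol v2 aims to copy ωB97M-V/def2-TZVPD, and a small network trained at that level on like steps corrected the electronic energies. Forms with the ligands rearranged were not computed. Energies are gas-phase electronic energy, counted from the first minimum. The calculation finds an 11.0 kcal/mol barrier. The path was traced from one initial conformer. On the barrier the forecaster named 14.0 kcal/mol, which is 3.0 kcal/mol too high. The end lies at -0.8 kcal/mol against the start, which counts as level. Zero-point energy is not part of the electronic energies, while a hydrogen moves in this step.

The hydrogen in transit comes first. At the top C1-H3 is 1.58 Å, at the finish 1.09 Å. The forecast of 1.70 Å for C1-H3 at the saddle point ended up 0.12 Å too long. Rh3-H3 goes from 1.55 Å at the outset to 1.61 Å at the top. For Rh3-H3 at the transition state the forecast came to 1.64 Å, 0.03 Å too long. The alkene carbons and the phosphorus complete the geometry. Rh3-C1 is 2.27 Å at the top, and Rh3-C4 is 2.25 Å at the top. C4-C1 moves from 1.38 Å at the outset to 1.41 Å at the top and to 1.54 Å at the finish. Rh3-P2 goes from 2.43 Å at the outset to 2.35 Å at the top. The angle C4-Rh3-H3 is 77° at the top, and at the top the angle Rh3-H3-C1 comes to 91°. The remaining steps of the cycle were not computed.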